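Read from the structures as drawn, `C/[N:9]=[N+:3](\C)[N-:1]c1ccc(Br)cc1.Br[C:4]#[CH:5]>>C[N:9]1[N:3](C)[N:1](c2ccc(Br)cc2)[C:4](Br)=[CH:5]1` places a methyl group on N9 and another on N3, a para-bromophenyl group on N1, a bromine atom on C4 and a hydrogen atom on C5.

As drawn, from left to right, this step is a 1,3-dipolar cycloaddition of an azimine to an alkyne.

The azimine on the left is an open chain of three nitrogen atoms, neutral as a whole. N9 and N3 share a double bond, N3 carries a formal positive charge, and N1, joined to N3 by a single bond, carries a formal negative charge. Its partner is bromoethyne, an alkyne of two carbon atoms joined by the triple bond C4-C5.

On the right stands one neutral molecule, whose new ring has five atoms: three nitrogen atoms in a row and two carbon atoms. Two bonds form and none breaks. N9-C5 is a new bond, joining the nitrogen that bears the lone methyl group at the end of the chain to the carbon that bears hydrogen. N1-C4 is the other new bond, joining the nitrogen that bears the para-bromophenyl group to the carbon that bears bromine. N9-N3 drops to a single bond. C4-C5, a triple bond on the left, is the one double bond of the ring on the right. Each of the three ring nitrogen atoms has three single bonds on the product side, and neither formal charge of the azimine remains there.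

Reaction energies are differences between the separate, relaxed molecules of the two sides; the two levels differ in how the energy is computed, not in the structures: the geometries are those of B3LYP-D3(BJ)/def2-SVP; all energies are electronic energies in the gas phase.

At B3LYP-D3(BJ)/def2-SVP this step's reaction energy is -58.6 kcal/mol; at B3LYP-D3(BJ)/def2-TZVP it is -51.4 kcal/mol: the reaction energy shifts by +7.2 kcal/mol.

For this class (413 counted steps), shifts run from +7.8 kcal/mol to +11.4 kcal/mol in eight cases of ten, with a median of +9.5 kcal/mol; among those counted, this step lies under that span.

For a further step of this class, add 9.5 kcal/mol to its reaction energy at B3LYP-D3(BJ)/def2-SVP to estimate the one at B3LYP-D3(BJ)/def2-TZVP, allowing 1.9 kcal/mol, as far as that span reaches from the median; it is the shift's spread that the margin measures: how near either level comes to the true value is another matter.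

Applied to this step, the rule turns -58.6 kcal/mol into -49.1 kcal/mol (plus 9.5 kcal/mol); at B3LYP-D3(BJ)/def2-TZVP the calculation gives -51.4 kcal/mol; the two values lie 2.3 kcal/mol apart, outside the margin.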